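A carbonyl group, a cyclohexane ring, a thiophene ring and a lactam ring surround the moving bond of `C1[C@@H](C)C[CH2:4][C@H:7]([C:5]([N:6]([c:2]2c(C(O)=O)sc(C#CC(C)(C)C)c2)[C@@H:3]2CCCCN(C)C2=O)=[O:1])C1`, compound P. Its carbonyl carbon C5 holds O1 and the cyclohexane carbon C7, and a methyl group sits across that ring from C7. Its amide nitrogen N6 holds the thiophene carbon C2 and the lactam carbon C3. The thiophene ring carries a carboxylic acid on the carbon beside C2 and a tert-butyl alkyne further round; the lactam ring carries a carbonyl group beside C3 and a methyl group on its own nitrogen. A carbonyl group, a benzene ring, a thiadiazole ring and an open carbon chain surround the moving bond of `[c:11]1([C:8]([N:13]([C@@H:9](/C=C/C)CCC)[c:12]2nnc(s2)-c2ccc(cc2)[N+]([O-])=O)=[O:10])ccccc1`, compound Q. Its carbonyl carbon C8 holds O10 and the benzene carbon C11, and its amide nitrogen N13 holds the thiadiazole carbon C12 and the chain carbon C9. C9 bears a propyl group and a propenyl group, and the thiadiazole ring bears a nitrophenyl group on the carbon across from C12. At each moving bond, a carbonyl carbon meets a nitrogen that holds an aromatic ring carbon and a saturated carbon with a single hydrogen. Each shows a rotation around the bond from carbon to nitrogen of an N-aryl amide. The drawings part at the carbonyl carbon, where C7 is a saturated ring carbon and C11 an aromatic one, and at the nitrogen, where C2 belongs to a thiophene ring and C12 to a thiadiazole ring, and where C3 lies in a ring and C9 in a chain. Energies and geometries were computed with a neural network potential named OrbMol v2. C3 and C2 of compound P trade places: C3 is on the side of O1 at the outset, C2 at the finish. Numbers mean gas-phase electronic energy, measured from the starting minimum. This exchange requires a 23.0 kcal/mol barrier for compound P. Each barrier comes from one starting conformer only. The end of compound P lies 3.0 kcal/mol above the start, which leaves 20.0 kcal/mol for the reverse step of compound P. C5-N6 of compound P reads 1.44 Å at the top, against 1.38 Å at the outset and 1.38 Å at the finish. At the top C5-O1 of compound P comes to 1.20 Å; it is 1.22 Å at the outset and 1.22 Å at the finish. At the top the torsion angle O1-C5-N6-C3 of compound P comes to 99°; it is about 5° at the outset and about 180° at the finish. The total of the bond angles around N6 of compound P is 359° at the outset, about 360° at the top and 360° at the finish. A turn about C5-C7 of compound P comes with the motion: at the top the torsion N6-C5-C7-C4 of compound P comes to 99°; it is about 140° at the outset and about 90° at the finish. The side of O10 of compound Q is held by C12 at the outset and by C9 at the finish. The same exchange here requires a 10.5 kcal/mol barrier for compound Q. The second minimum of compound Q sits 1.7 kcal/mol above the first. C8-N13 of compound Q is 1.38 Å at the outset, 1.45 Å at the top and 1.39 Å at the finish. The potential aims to copy ωB97M-V with def2-TZVPD. The group joined through C8-C11 of compound Q turns as well, and the group joined through N13-C12 of compound Q turns as well. One saddle point was found for each molecule, and others may exist. Both paths stand on the one energy scale. The barrier of compound P is 12.5 kcal/mol higher than that of compound Q. The methyl group on the cyclohexane ring, the alkyne and the acid on the thiophene ring, and the nitrophenyl group on the thiadiazole ring all lie outside the amide unit. The molecules differ in more than the groups beside the axis.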